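Notes to self, reading the step as drawn: `c1cc(C(=O)N(c2ccnc([c:1]2)C(=O)C2CCN(CC2)C)C[CH:9]=[CH2:7])ccc1F>>O=C(C1CCN(C)CC1)c1nccc2N(C(=O)c3ccc(cc3)F)C[C@H:9]([c:1]12)[CH2:7]`. C1 is the radical carbon of the pyridine ring. One neighbour of C1 is the ring carbon carrying the ketone, and the other is the ring carbon carrying the amide nitrogen. That nitrogen also bears the fluorobenzoyl group and the allyl arm, where C9 is the inner alkene carbon and C7 the terminal one. What happens here is a closure of a five-membered ring by an aryl radical onto an allyl group. C9-C1 forms, C7-C9 becomes single, and the product carries its radical on C7.

The forecaster reasoned that an aryl radical is very reactive, with the unpaired electron in an in-plane orbital and no delocalisation. It reasoned that a strong carbon-carbon bond is gained at the cost of a weak pi bond. The transition state should be early, with a long forming bond and an alkene only slightly pyramidalised. The tether should shorten that forming bond slightly. The forecaster judged geometry to be the main cost of the barrier, with the amide nitrogen holding the allyl arm over the ring edge. Freezing the rotations of the allyl arm should add an entropic penalty to the free energy barrier.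

Now the transition state. The optimised structure shows C9-C1 measuring 2.34 Å at the transition state, set beside C9-C1 at 1.53 Å in the path's last minimum. The blind forecast of 2.30 Å for C9-C1 at the transition state proved 0.04 Å too short. For the alkene, the computation shows C7-C9 measuring 1.33 Å at the path's start, a C7-C9 distance of 1.34 Å at the saddle point and a C7-C9 distance of 1.48 Å at the path's end.

How high is the climb? Note the convention: the scale is gas-phase free energy (low modes after Grimme, 298 K, 1 atm), from the path's first minimum. The neural network potential OrbMol v2 yielded the energies and structures. This step has a barrier that comes to 2.6 kcal/mol. The blind guess of 6.0 kcal/mol for the barrier lay 3.4 kcal/mol too high. Next comes a reaction energy that comes to -33.5 kcal/mol from one end of the path to the other. One starting conformer stands behind the barrier. The potential approximates ωB97M-V in def2-TZVPD.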